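`COc1ccc(/[N:7]=[C:1](\C)[O:6][C:8](C)=O)cc1>>COc1ccc([N:7]([C:1](C)=[O:6])[C:8](C)=O)cc1`

`COC/[N:7]=[C:1](\C)[O:6][C:8](C)=O>>COC[N:7]([C:1](C)=[O:6])[C:8](C)=O`

Taken from left to right as drawn, the one reaction is a Mumm rearrangement and so is the other.

Same core in both reactions: a carbon C1 carrying a methyl group, an oxygen O6, a nitrogen N7, and an acetyl carbon C8 with its own methyl group and carbonyl oxygen. On the left-hand side, for the 4-methoxyphenyl member and the methoxymethyl member alike, N7 has two neighbours, C1 and the varied group, and O6 bridges C1 and C8. On the right-hand side N7 has three neighbours, and C1 and C8 are both acetyl carbonyl carbons on that one nitrogen. Bond changes, identical for the two members: N7-C8 forms and O6-C8 breaks. C1-O6 rises to a double bond, and C1-N7 drops to a single bond.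

The one thing changed is the group on N7: a 4-methoxyphenyl ring in the 4-methoxyphenyl member, a methoxymethyl group in the methoxymethyl member. On each side it stands directly on N7, an atom whose bonds change. In the 4-methoxyphenyl member, N7 is bonded to a ring carbon, and the methoxy oxygen sits further off, on the ring carbon para to that one. In the methoxymethyl member, N7 is bonded to a methylene carbon, and the methoxy oxygen sits on that methylene carbon, one atom away from N7.

Neither the kind of energy nor the medium changes: each number is an electronic reaction energy in the gas phase; a reaction energy is, for both members, the difference between the reactant and the product, each at its lowest located minimum, left-hand side subtracted from right-hand side; reactants and products keep the structures optimised at B3LYP-D3(BJ)/def2-SVP, at whichever level their energy is computed; lower means more negative or less positive, and a lower member is named only where the two differ by more than 1.0 kcal/mol.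

For the reaction energy at M06-2X/def2-TZVP the calculation returns -12.0 kcal/mol for the 4-methoxyphenyl member and -17.4 kcal/mol for the methoxymethyl member: the methoxymethyl member is lower in reaction energy by 5.4 kcal/mol.

At ωB97M-V/def2-TZVP, -13.3 kcal/mol is computed as the reaction energy of the 4-methoxyphenyl member, -17.6 kcal/mol as that of the methoxymethyl member; the difference comes to 4.3 kcal/mol, and the lower value belongs to the methoxymethyl member.

On paper, the methoxymethyl member's reaction forwards and the 4-methoxyphenyl member's backwards add up to an exchange, whose energy is the methoxymethyl member's reaction energy less the 4-methoxyphenyl member's.

Between M06-2X/def2-TZVP and ωB97M-V/def2-TZVP the shifts in reaction energy are -1.3 kcal/mol for the 4-methoxyphenyl member, -0.2 kcal/mol for the methoxymethyl member; the difference was -5.4 kcal/mol and becomes -4.3 kcal/mol: a change of 1.1 kcal/mol.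

For this class the count runs over 136 pairs, which draw on 109 reactions: the median shift of a reaction energy is 0.3 kcal/mol in size, the median change of a difference 0.2 kcal/mol; eight in ten differences change by 1.0 kcal/mol or less; a lower member is named at M06-2X/def2-TZVP in 103 pairs; at ωB97M-V/def2-TZVP that member stays lower in 102, gives way in none, and the call is too close in 1; that count includes this pair.

If the pair is a new one of this class, the difference at ωB97M-V/def2-TZVP can be put equal to the one at M06-2X/def2-TZVP, a rule that is off by 1.0 kcal/mol or less eight times out of ten; the lower member stays the lower in 102 of 103 pairs that can be ranked; single reaction energies are shifted more, but less than twice as much: 0.3 kcal/mol against 0.2 kcal/mol in the median; agreement between the two settings is counted; the accuracy of either level is a separate matter.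

Carried over unchanged, this pair's difference would be off by 1.1 kcal/mol, outside the 1.0 kcal/mol allowed; the methoxymethyl member stays the lower member, at M06-2X/def2-TZVP and at ωB97M-V/def2-TZVP.

How often such an estimate holds was counted on some computed cases of the class; for further cases it may hold less often.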